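If the ethyl group on the nitrogen of `C=[N+]([O-])CC` is swapped for the cyclopropyl group of `C=[N+]([O-])C1CC1`, what happens to the barrier of the ring closure with `CC(C)=CC(=O)C(F)(F)F`?

The ethyl member runs as `CC[N+:1](=[CH2:9])[O-:3].C[C:7](C)=[CH:2]C(=O)C(F)(F)F>>CC[N:1]1[CH2:9][C@@H:2](C(=O)C(F)(F)F)[C:7](C)(C)[O:3]1`, and the cyclopropyl member as `C1CC1[N+:1](=[CH2:9])[O-:3].C[C:7](C)=[CH:2]C(=O)C(F)(F)F>>C[C:7]1(C)[O:3][N:1](C2CC2)[CH2:9][C@H:2]1C(=O)C(F)(F)F`. Read the drawings atom by atom. C9, the methylene end of the dipole, forms a new bond to C2, the alkene carbon that carries the trifluoroacetyl group. O3 forms a new bond to C7, the alkene carbon that carries two methyl groups. C9-N1 drops to a single bond, C2-C7 drops to a single bond, and a five-membered ring closes.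

The group we change hangs on N1. That atom forms no new bond and breaks none, yet it is bonded directly to C9 and to O3, the two dipole atoms that do form one. In the ethyl member N1 carries a two-carbon chain; in the cyclopropyl member it carries a three-membered ring through one of that ring's carbons. Everything else on the two drawings is identical.

Three things are open. Does the barrier move, and in which direction? Does the swap show up at C9-C2 or at O3-C7? Does it reach the energy of the finished ring?

Start with the barrier, the number anyone planning this reaction asks for. Here the level is ωB97M-V/def2-TZVP//B3LYP-D3(BJ)/def2-SVP in the gas phase, energies are told in electronic energy and a barrier is measured from the separated molecules, save where something else is named. Going from the ethyl member to the cyclopropyl member raises the barrier in electronic energy above the separated molecules at ωB97M-V/def2-TZVP//B3LYP-D3(BJ)/def2-SVP in the gas phase by 1.9 kcal/mol, from 5.8 kcal/mol to 7.7 kcal/mol.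

Now the transition states, each exo, with the trifluoroacetyl carbonyl group s-cis to the reacting C2-C7 double bond and with the reacting atoms in a ring of five. By bond order is meant the Wiberg bond order in the IAO basis, at B3LYP-D3(BJ)/def2-SVP. C9-C2 is the bond at the carbon end of the dipole. How long is it in each member, and what share of its change in bond order has it made? Then O3-C7, at the oxygen end, with the same two questions. The two members are about the same in the C9-C2 distance, the O3-C7 distance, the share of its change in bond order that C9-C2 has made and the share of its change in bond order that O3-C7 has made, all at the transition state. Along the path, the transition state is central in both members.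

Where does the step end? The reaction energy in electronic energy between the separate, relaxed molecules of the two sides at ωB97M-V/def2-TZVP//B3LYP-D3(BJ)/def2-SVP in the gas phase for the ethyl member, -32.6 kcal/mol, and that for the cyclopropyl member, -33.2 kcal/mol, are about the same.

For the method behind the geometries, the barrier in electronic energy above the separated molecules at B3LYP-D3(BJ)/def2-SVP in the gas phase for the ethyl member, 1.6 kcal/mol, is lower than that for the cyclopropyl member, 4.0 kcal/mol.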